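On seeing `C=C(N)[C:1](=[O:7])[CH:3](C)[O:2]C>>C=C(N)[C:1]1([O:2]C)[O:7][CH:3]1C`, the forecaster thought of a shift of the methoxy oxygen O2 from C3 to C1. As drawn, C1-O2 and C3-O7 form, C3-O2 breaks, and C1-O7 drops to a single bond, so C1, O7 and C3 end up in a three-membered ring. C1 also carries the aminovinyl group, and C3 carries a methyl group.

The forecaster reasoned that the step would run uphill because a carbonyl double bond was being traded for that ring. It concluded that the product should sit well above the reactant and that the transition state should therefore be late. The forecaster judged that little in the substituents should help. The aminovinyl group was expected to stabilise the reactant more than the product and to make C1 less eager to accept a second oxygen. The methyl group on C3 was expected to give only slight help to the carbon losing its methoxy group. The forecaster argued that three bonds reorganising at once, with no catalyst and a ring building up, should make the climb a hard one. For the geometry, the forecaster pictured O2 bridging C1 and C3 at the transition state. It expected the bond to C1 to be somewhat shorter than the dissolving bond to C3 because the structure should be late.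

These items can now be taken one at a time, and the energy is the natural place to begin. For all that comes next, unless something else is named, an energy here is an electronic energy at ωB97M-V/def2-TZVP on geometries from B3LYP-D3(BJ)/def2-SVP in the gas phase, and a barrier is counted from the minimum at the reactant end of the path. The calculation gives a barrier of 72.5 kcal/mol in electronic energy above the minimum at the reactant end of the path at ωB97M-V/def2-TZVP//B3LYP-D3(BJ)/def2-SVP in the gas phase. The blind forecast of 62.0 kcal/mol for the barrier in electronic energy above the minimum at the reactant end of the path at ωB97M-V/def2-TZVP//B3LYP-D3(BJ)/def2-SVP in the gas phase was 10.5 kcal/mol too low. Alongside it stands a reaction energy in electronic energy between the minima at the two ends of the path at ωB97M-V/def2-TZVP//B3LYP-D3(BJ)/def2-SVP in the gas phase that comes to 18.4 kcal/mol.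

The geometry of the saddle point comes next. The optimised structure has a C1-O2 distance of 1.56 Å at the transition state. The forecast of 1.90 Å for C1-O2 was 0.34 Å too long. The breaking bond starts from a C3-O2 distance of 1.41 Å at the reactant end of the path, and the saddle point has a C3-O2 distance of 2.13 Å at the transition state. The forecast of 2.05 Å for C3-O2 was 0.08 Å too short, which counts as a hit. The remaining contact stands at a C3-O7 distance of 2.24 Å, to be set beside a C3-O7 distance of 1.45 Å at the product end of the path.

The open question is the progress of each bond, and here by bond order is meant the Wiberg bond order in the IAO basis, by charge the IAO charge, at B3LYP-D3(BJ)/def2-SVP. For the two bonds at O2, the computed structure has C1-O2 with a bond order of 0.67 at the transition state and C3-O2 with a bond order of 0.32. The two bonds at O7 appear as C3-O7 with a bond order of 0.27 and C1-O7 with a bond order of 1.29. Expressed as progress, C1-O2 has made 65% of its change in bond order, C3-O2 has made 69% of its change in bond order, and C3-O7 has made 25% of its change in bond order. The path runs in one stage, with a synchronicity of 0.73 at the transition state. The three forming and breaking bonds have made 53% of their change in bond order on average at the transition state. On the position of the saddle point along the path, the blind forecast that the transition state would be late does not hold: the saddle point is central.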